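Which bonds change when this allylic cyanate becomes its isocyanate, and how high is the barrier of that step?

Take the reaction as drawn: `CC(C)(C)[C:9](=[CH2:7])[CH2:6][O:4][C:3]#[N:2]>>CC(C)(C)[C:9]([CH2:7][N:2]=[C:3]=[O:4])=[CH2:6]`. On the left, C9 carries a tert-butyl group and stands between two methylene carbons, C7 and C6. C7 is the terminal end of the carbon-carbon double bond C9-C7. C6 is joined to C9 by a single bond and carries the oxygen O4. O4 links C6 to C3, the cyano carbon, and C3 is triply bonded to the nitrogen N2, which bears no other group. As drawn, from left to right, this step is a [3,3]-sigmatropic rearrangement of an allylic cyanate or thiocyanate to an isocyanate or isothiocyanate.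

Now count along the chain: N2, C3, O4, C6, C9, C7. That is six atoms, and the two ends of the chain are the atoms that become joined. At the saddle point these reacting atoms form a ring of six atoms. One bond forms, N2-C7, and one breaks, O4-C6. Four further bonds change their order. C3-O4 rises to a double bond, and C6-C9 rises to a double bond. C9-C7 drops to a single bond, and N2-C3 drops from a triple to a double bond. The bonds of the tert-butyl group stand on neither list, and that group stays on C9. What is new in the product is the nitrogen on C7: this carbon now bears the isocyanate group, with C3 doubly bonded to both N2 and O4, and C6 is the new methylene end of the alkene.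

Electronic energies in the gas phase, barriers from the reactant at its lowest located minimum; both levels on geometries from B3LYP-D3(BJ)/def2-SVP. The barrier of this step: 17.1 kcal/mol at B3LYP/def2-SVP; 14.9 kcal/mol at B3LYP-D3(BJ)/def2-SVP; the move, -2.2 kcal/mol. Eight of ten of the 165 steps of its class computed alike show a move between -2.7 kcal/mol and -0.8 kcal/mol, with a median of -1.8 kcal/mol: this step lies inside that span. What to allow for on a next step of this class computed alike: 1.0 kcal/mol around the barrier at B3LYP/def2-SVP with the class's median added, as in eight of ten or more of these steps. Held against this step: the sum, 15.3 kcal/mol, lies 0.4 kcal/mol from the barrier at B3LYP-D3(BJ)/def2-SVP, 14.9 kcal/mol: inside the allowance.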